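In the reaction `[H]/N=C/[C:1](C)([O:8]N)[CH2:3][CH2:7]C>>[H]/N=C/[C:1](C)=[CH2:3].C[CH2:7][O:8]N`, C1 carries a methyl group, the imine carbon, the oxygen O8 of the aminooxy group and the methylene carbon C3. C3 is joined to a second methylene carbon, C7, which ends in a methyl group. Across the step C7-O8 forms, C7-C3 breaks, O8-C1 breaks and C1-C3 rises to a double bond. C1 keeps its methyl group and the imine carbon, and C7 leaves with its methyl group on O8. At the transition state the reacting atoms form a ring of four atoms.

From these structures, the forecaster expected the loss of O8 from C1 to leave positive character on C1 that the imine nitrogen and the alkyl groups could stabilise, though it was mistaken about the imine, which is joined to C1 through carbon and is electron-withdrawing. The forecaster reasoned that the C7-C3 bond would have nothing to stabilise either fragment. It expected O8-C1 to stretch first, and it pictured C7 then sliding across from C3 onto O8. The forecaster judged that the path would run in two stages through a single transition state. That transition state was thought to lie centrally, with the first bond largely gone and the second stage mostly still to come. The barrier should reflect poor overlap across the ring of four atoms, and it should be lowered somewhat by the cationic character at C1 and the leaving-group quality of the aminooxy oxygen.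

On the energies that come next, unless something else is named, an energy here is an electronic energy at B3LYP-D3(BJ)/def2-SVP in the gas phase, and a barrier is counted from the minimum at the reactant end of the path. The charges are IAO charges and the bond orders are of Wiberg's kind, in the IAO basis. Along the path the bonds to watch are C7-O8, C7-C3 and O8-C1. For these three, at 1% of the stretch of the path in which the bonds change the electronic energy at B3LYP-D3(BJ)/def2-SVP in the gas phase is 29.5 kcal/mol above the minimum at the reactant end of the path, with C7-O8 at 2.34 Å (bond order 0.02), C7-C3 at 1.58 Å (1.00), O8-C1 at 1.63 Å (0.79).

Do the bonds change together or one after the other? Along the path C7-O8 lags behind O8-C1. The blind forecast that O8-C1 would change before C7-C3 along the path has the numbers leaning in its favour: the bond orders put O8-C1 ahead, though the lead is not wide enough on every measure for a firm call. For the shape of the path, the forecast that the path would run in two stages does not hold: along the path the bonds change in one stage.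

Turning to C7-C3, at 51% of the stretch of the path in which the bonds change the electronic energy at B3LYP-D3(BJ)/def2-SVP in the gas phase is 86.7 kcal/mol above the minimum at the reactant end of the path, with C7-O8 at 2.17 Å (bond order 0.31), C7-C3 at 2.21 Å (0.52), O8-C1 at 2.08 Å (0.31). The point at 51% of that stretch is not the path's end: its energy stands 69.7 kcal/mol above the minimum at the product end of the path. The step has a reaction energy in electronic energy between the minima at the two ends of the path at B3LYP-D3(BJ)/def2-SVP in the gas phase that comes to 17.0 kcal/mol.

Where does the transition state lie? The transition state comes at 56% of the stretch of the path in which the bonds change. The blind forecast that the transition state would be central holds: the three forming and breaking bonds have made 57% of their change in bond order at the transition state, on average: by that measure (under 40% early, over 60% late) it is central; where it lies on the way, in per cent of the stretch, is another measure.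

How high is the climb? The calculation gives a barrier of 99.4 kcal/mol in electronic energy above the minimum at the reactant end of the path at ωB97M-V/def2-TZVP//B3LYP-D3(BJ)/def2-SVP in the gas phase. Beside it stands a barrier of 87.5 kcal/mol in electronic energy above the minimum at the reactant end of the path at B3LYP-D3(BJ)/def2-SVP in the gas phase. The blind forecast of 66.0 kcal/mol for the barrier in electronic energy above the minimum at the reactant end of the path at B3LYP-D3(BJ)/def2-SVP in the gas phase was 21.5 kcal/mol too low.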